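`Br[C:1]#[N+:8][O-:9].COC(=O)[C:7](Br)=[CH2:5]`

The ring in which the bonds change counts five atoms: C1, N8 and O9 of one partner, C5 and C7 of the other. The first partner is `Br[C:1]#[N+:8][O-:9]`, a linear chain of three heavy atoms that carries a bromine at the carbon end C1, a formal positive charge on N8 and a formal negative charge on O9. The second is `COC(=O)[C:7](Br)=[CH2:5]`, an alkene whose substituted carbon C7 bears both a bromine and the methyl ester group, while C5 is a methylene end. The product `COC(=O)[C@@:7]1(Br)[C:1](Br)=[N:8][O:9][CH2:5]1` holds these five atoms in a ring as drawn.

The drawn structures fix what must happen. C1-C7 forms, and it joins the two carbons that carry bromine. O9-C5 forms, and it ties the oxygen end to the methylene carbon. Inside the partners, C1-N8 drops to a double bond and C7-C5 drops to a single bond. C7 ends with four different substituents and is a stereocentre in the product. The ester group and both bromine atoms keep their bonds throughout.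

What the drawings leave open can be put as questions. How long are the two new bonds at the start of the stretch in which the bonds change, and what does the energy amount to there? Where on that stretch does the transition state lie, and how high is it? Do the two new bonds change together or one after the other? And how does the ring look at the product end?

Two conventions are needed for the answers. On the energies, barriers are counted from the complex of the two partners; unless something else is named they are given in electronic energy, in the gas phase, at B3LYP-D3(BJ)/def2-SVP. On the measure of bonding, the bond orders are of Wiberg's kind, in the IAO basis.

The walk along the path opens at the reactant end, where the two distances between the partners are the quantities to look at. In the calculation, 5% into the stretch of the path in which the bonds change, the electronic energy at B3LYP-D3(BJ)/def2-SVP in the gas phase stands at 6.5 kcal/mol above the complex of the two partners; C1-C7 is 2.62 Å long (bond order 0.05), O9-C5 is 2.44 Å long (0.08).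

The next matter is the location of the saddle point on this stretch. According to the computed path, the transition state lies at 34% of the stretch of the path in which the bonds change. By the same measure, judged by how far the bond changes have come, the transition state is early. Its height is a barrier in electronic energy above the complex of the two partners at B3LYP-D3(BJ)/def2-SVP in the gas phase that comes to 11.9 kcal/mol. A single-point energy on the same geometry yields a barrier in electronic energy above the complex of the two partners at ωB97M-V/def2-TZVP//B3LYP-D3(BJ)/def2-SVP in the gas phase that comes to 14.6 kcal/mol.

The two ends of the alkene differ in their substituents, and the two ends of the three-atom partner differ in element. Which of the two new bonds has come further at the top? Here at the transition state, O9-C5 and C1-C7 are about equally far along. Whether this holds only at that one point or over the whole stretch is a separate question. Over the whole stretch, along the path O9-C5 and C1-C7 change together. On the form of the profile, the path runs in one stage.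

What remains is the product end, where the lengths of the two ring bonds and the energy relative to the starting complex are to be read. There, 98% into the stretch of the path in which the bonds change, the electronic energy at B3LYP-D3(BJ)/def2-SVP in the gas phase stands at 32.1 kcal/mol below the complex of the two partners; C1-C7 is 1.61 Å long (bond order 0.93), O9-C5 is 1.55 Å long (0.88).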